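Here is your step: `[H]/N=C(/C[CH:3]([NH2:9])[CH3:4])[C:8](C)=[O:7]>>[H]/N=C(/C/[CH:3]=[N:9]/[H])[C:8](C)([OH:7])[CH3:4]`. The bonds to be made are C4-C8 and O7-H9, and the bonds to be broken are C3-C4 and N9-H9. A class here gathers steps in which the same bonds change; in this step a carbon-carbon bond forms, a hydrogen-oxygen bond forms, a carbon-carbon bond breaks, a hydrogen-nitrogen bond breaks, a carbon-nitrogen single bond becomes a double bond and a carbon-oxygen double bond becomes a single bond; its fellow members are steps that start from one molecule, from a public data set, recomputed here. The class takes in which changing bonds share an atom and leaves out all else in a structure; in size the members go up to 10 non-hydrogen atoms. What are you looking at on the left? It is an open chain. One of its carbons is an imine carbon, doubly bonded to a nitrogen that carries one hydrogen, and this carbon has two arms. One arm is a methylene leading to C3, and C3 bears the amino nitrogen N9, the methyl carbon C4 and one hydrogen. The other arm is the ketone carbon C8, which bears the carbonyl oxygen O7 and a methyl group of its own. H9 is one of the two hydrogens on N9. Where do C4 and H9 end up? C4 leaves C3 for C8, and H9 leaves N9 for O7. At the saddle point the reacting atoms C3, C4, C8, O7, H9 and N9 form a ring of six atoms. C3-N9 rises to a double bond, and C8-O7 drops to a single bond. What is new on the right? C8 now bears two methyl groups and a hydroxyl group, and C3 is the carbon of a second imine, with one hydrogen on N9. Geometries from B3LYP-D3(BJ)/def2-SVP; on them electronic energies in the gas phase, barriers from the minimum at the reactant end of the path. 63.8 kcal/mol at B3LYP/def2-SVP, 61.1 kcal/mol at B3LYP-D3(BJ)/def2-SVP: this step's barrier moves by -2.7 kcal/mol between the two. In its class, 60 steps computed alike, the same change comes to -0.8 kcal/mol in the median and to between -2.0 kcal/mol and +0.3 kcal/mol in eight of ten: this step lies under the lower end of that span. The class's median move, -0.8 kcal/mol, is smaller than the allowance, so it is the allowance that counts; what carries over to a next step computed alike is the barrier at B3LYP/def2-SVP plus the class's median, with an allowance of 1.2 kcal/mol, as an estimate of the barrier at B3LYP-D3(BJ)/def2-SVP: the sum lay that near in eight of ten or more of the steps counted. This step's own two misses: 2.7 kcal/mol with nothing added, 1.9 kcal/mol with the median added (63.0 kcal/mol against 61.1 kcal/mol); the second is outside the allowance. This step belongs to the 60 steps counted.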